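In `C[N-:4][N+:1]#[C:3]C(F)(F)F` a trifluoromethyl group sits on C3 and a methyl group on N4, while N1 stands between these two atoms, joined to C3 by a triple bond and to N4 by a single bond. The formal charges are drawn as a plus on N1 and a minus on N4. In `CC(=O)[C:7]#[CH:6]` an acetyl group sits on C7, C6 carries a hydrogen, and C7-C6 is a triple bond. The reaction as drawn is `C[N-:4][N+:1]#[C:3]C(F)(F)F.CC(=O)[C:7]#[CH:6]>>CC(=O)[c:7]1[c:3](C(F)(F)F)[n:1][n:4](C)[cH:6]1`. The step drawn here, read from left to right, is a 1,3-dipolar cycloaddition of a nitrile imine to an alkyne.

The nitrile imine brings a chain of three reacting atoms, C3, N1 and N4, whose two ends are C3 and N4. The alkyne brings its two carbons, C7 and C6. Two bonds form. C3-C7 joins the carbon bearing the trifluoromethyl group to the carbon bearing the acetyl group, and N4-C6 joins the nitrogen bearing the methyl group to the alkyne carbon bearing the hydrogen. The triple bond C3-N1 drops to a double bond, and the triple bond C7-C6 drops to a double bond. No atom or group leaves, and N1 and N4 stay joined to each other. At the transition state C3, N1, N4, C6 and C7 form a ring of five atoms. The product is the pyrazole `CC(=O)[c:7]1[cH:6][n:4](C)[n:1][c:3]1C(F)(F)F`, in which the new ring holds all five of these atoms: N1 bears only its ring neighbours C3 and N4, C3 bears the trifluoromethyl group, C7 the acetyl group, N4 the methyl group, and C6 its hydrogen.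

Barriers from the complex of the two partners, in electronic energy, in the gas phase, on geometries optimised at B3LYP-D3(BJ)/def2-SVP. From the separated molecules this step's barrier at B3LYP-D3(BJ)/def2-SVP reads 0.7 kcal/mol; they first bind to a complex 8.8 kcal/mol below them, and from that complex the barriers here are counted. The depth of the complex is no sharp number here: in a double-zeta basis close partners borrow each other's basis functions, and that lowers both the complex and the transition state by a few kcal/mol against the separated molecules. +1.8 kcal/mol: by so much this step's barrier moves from B3LYP-D3(BJ)/def2-SVP, 9.5 kcal/mol, to ωB97M-V/def2-TZVP, 11.3 kcal/mol. Over 153 steps of the class, computed alike, that change has a median of +1.8 kcal/mol; its middle eight tenths run from +0.7 kcal/mol to +2.9 kcal/mol: this step lies inside that span. The barrier at B3LYP-D3(BJ)/def2-SVP with the class's median added came within 1.1 kcal/mol of the barrier at ωB97M-V/def2-TZVP in eight of ten or more of these steps: allow for as much on a next step of the class. On this step itself 9.5 kcal/mol with the median added gives 11.3 kcal/mol, 0.0 kcal/mol from the 11.3 kcal/mol at ωB97M-V/def2-TZVP: within that allowance; with nothing added the two barriers lie 1.8 kcal/mol apart; this step is one of the 153 steps counted.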